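`C[OH:9].[H]/N=[CH:8]/[CH:5]=C`

The bonds to be made and broken lie between the named atoms H9, C5, O9 and C8 of `C[OH:9].[H]/N=[CH:8]/[CH:5]=C>>[H]/N=[CH:8]/[O:9]C.C=[CH2:5]`. The steps of one class all share one pattern of changing bonds between the same elements; in this step a carbon-hydrogen bond forms, a carbon-oxygen bond forms, a carbon-carbon bond breaks and a hydrogen-oxygen bond breaks; the members are steps that start from two molecules, taken from a public data set and computed anew. Of a structure only the changing bonds, and which of them have an atom in common, decide on membership; 10 non-hydrogen atoms is the largest member's size. Methanol, `C[OH:9]`, brings O9, which carries a methyl group and H9. The second molecule, `[H]/N=[CH:8]/[CH:5]=C`, is an open chain of four heavy atoms: a nitrogen with one hydrogen, doubly bonded to C8; C8 with one hydrogen; C5 with one hydrogen; and a methylene end doubly bonded to C5. The C8-C5 bond is the single bond that joins the two double bonds of the chain. On the methanol side, O9-H9 breaks, and H9-C5 forms at the carbon next to the methylene end. In the chain, C8-C5 breaks, which parts it into a fragment of nitrogen and C8 and a fragment of C5 and the methylene end. O9-C8 forms at the carbon that bears the nitrogen, and it joins the oxygen of methanol to the nitrogen-bearing fragment. At the saddle point the reacting atoms H9, C5, C8 and O9 form a ring of four atoms. The products are `[H]/N=[CH:8]/[O:9]C`, in which C8 now bears O9 with its methyl group, and ethene, `C=[CH2:5]`, in which C5 bears the former H9 as its second hydrogen. B3LYP-D3(BJ)/def2-SVP for energies, geometries and harmonic frequencies alike, ideal gases at 298.15 K and 1 atm each; in this class two molecules meet at the saddle point, and barriers count from the separated molecules. Zero-point energy, thermal enthalpy and entropy all change on the way up; the first two changes, and minus the temperature times the third, make the electronic barrier a free energy of activation. This step's barrier goes from 74.5 kcal/mol in electronic energy to 82.1 kcal/mol in free energy: by +7.6 kcal/mol. Two molecules become one unit at the saddle point, so free motion turns into vibration: the entropy term alone comes to +11.3 kcal/mol. Among 66 steps of this class the correction runs from +6.5 kcal/mol to +9.8 kcal/mol in four cases of five, with +7.8 kcal/mol as its median; the step told here lies inside that range. With only the electronic barrier of a further step in hand: add 7.8 kcal/mol, keep 2.0 kcal/mol as margin; at least four of five counted steps lay inside. 74.5 kcal/mol plus 7.8 kcal/mol makes 82.3 kcal/mol; computed: 82.1 kcal/mol; the gap, 0.2 kcal/mol, lies inside the margin. This step's electronic barrier is better taken from ωB97M-V/def2-TZVP, which on the same geometries gives 81.8 kcal/mol.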